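Student: I have a saddle point for an amide that splits into two molecules; how high is its barrier, and how much does that number depend on the level of theory?

Tutor: Start with the drawing, `C[CH:7](C)[C:1](C)(N)[CH2:5][C:8](N)=O>>C[C:1](N)=[CH2:5].C[CH:7](C)[C:8](N)=O`. C1 carries a methyl group and an amino group, and it has two further carbon neighbours. One is C7, which bears two methyl groups. The other is the methylene carbon C5, and C5 is joined to C8, the carbonyl carbon of the amide group, which also carries an amino group.

Now compare the two sides. C7-C8 forms, C1-C7 breaks, C5-C8 breaks, and C1-C5 rises to a double bond. C8 leaves with C7 attached, as `CC(C)C(N)=O`, and C1 and C5 stay behind in `C=C(C)N`. At the saddle point the reacting atoms form a ring of four atoms.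

The saddle point and the minima on both sides were optimised at B3LYP-D3(BJ)/def2-SVP in the gas phase, and every other level here is a single point on those geometries. How high is the climb to the saddle point? What do the other levels give, and by how much does each differ?

Unless something else is named, an energy here is an electronic energy at B3LYP-D3(BJ)/def2-SVP in the gas phase, and a barrier is counted from the minimum at the reactant end of the path. The climb comes out as a 77.4 kcal/mol barrier in electronic energy above the minimum at the reactant end of the path at B3LYP-D3(BJ)/def2-SVP in the gas phase. A single point with the dispersion term left out gives a 78.1 kcal/mol barrier in electronic energy above the minimum at the reactant end of the path at B3LYP/def2-SVP//B3LYP-D3(BJ)/def2-SVP in the gas phase. The remaining single point comes to an 85.0 kcal/mol barrier in electronic energy above the minimum at the reactant end of the path at M06-2X/def2-TZVP//B3LYP-D3(BJ)/def2-SVP in the gas phase.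

Now the reaction energies. For the optimised minima, the calculation finds a reaction energy of 11.4 kcal/mol in electronic energy between the minima at the two ends of the path at B3LYP-D3(BJ)/def2-SVP in the gas phase. With the dispersion term left out, the single points yield a reaction energy of 8.1 kcal/mol in electronic energy between the minima at the two ends of the path at B3LYP/def2-SVP//B3LYP-D3(BJ)/def2-SVP in the gas phase. The remaining single points yield a reaction energy of 12.4 kcal/mol in electronic energy between the minima at the two ends of the path at M06-2X/def2-TZVP//B3LYP-D3(BJ)/def2-SVP in the gas phase.

So how large are the shifts in the barrier? Take the dispersion term: at B3LYP-D3(BJ)/def2-SVP, in electronic energy, the D3(BJ) dispersion term moves the barrier, counted from the minimum at the reactant end of the path, by 0.7 kcal/mol, which counts as about the same. As for the remaining pair, going from B3LYP-D3(BJ)/def2-SVP to M06-2X/def2-TZVP//B3LYP-D3(BJ)/def2-SVP, in electronic energy in the gas phase, raises the barrier, counted from the minimum at the reactant end of the path, by 7.6 kcal/mol.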